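In `C[C:3]#[N+:2][O-:4].c1coc([C:1]#[N:9])n1>>C[c:3]1[n:2][o:4][c:1](-c2ncco2)[n:9]1` the bonds to be made are C3-N9 and O4-C1, and the bonds to be cut down in order are the triple bonds C3-N2 and N9-C1. The step drawn here, read from left to right, is a 1,3-dipolar cycloaddition of a nitrile oxide to a nitrile. The nitrile oxide is `C[C:3]#[N+:2][O-:4]`. Its reacting part is the three-atom chain C3, N2, O4: C3 carries a methyl group and a triple bond to N2, N2 carries the formal positive charge, and O4, singly bonded to N2, carries the formal negative charge. The nitrile is `c1coc([C:1]#[N:9])n1`, a five-membered oxazole ring with one oxygen atom and one nitrogen atom in it. Its cyano group consists of C1 and N9, joined by a triple bond. C1 is attached to the ring carbon that stands between the ring oxygen and the ring nitrogen, and N9 is terminal and bears no substituent. The oxazole ring holds no labelled atom, and none of its bonds changes as drawn. The ends of the chain meet the cyano group with O4 at its carbon and C3 at its nitrogen, while N2 gains no new partner. No bond between the reacting atoms is broken outright as drawn: N2-O4 is single on both sides. The product `C[c:3]1[n:2][o:4][c:1](-c2ncco2)[n:9]1` holds a new five-membered ring, running C3, N2, O4, C1, N9 and closing back to C3. In this ring C3 bears the methyl group, C1 bears the oxazole ring, and the formal charges on N2 and O4 are gone. Barriers from the separated molecules, in electronic energy, in the gas phase, on geometries optimised at B3LYP-D3(BJ)/def2-SVP. This step's barrier reads 10.1 kcal/mol at B3LYP-D3(BJ)/def2-SVP and 12.1 kcal/mol at B3LYP-D3(BJ)/def2-TZVP, a move by +2.0 kcal/mol. Among the 63 steps of its class computed alike the median move is +2.6 kcal/mol; between +1.9 kcal/mol and +3.4 kcal/mol lie eight of ten: this step lies inside that span. For a next step of this class computed alike: add the class's median to the barrier at B3LYP-D3(BJ)/def2-SVP and allow for 0.8 kcal/mol: in eight of ten or more of these steps the sum lay that near the barrier at B3LYP-D3(BJ)/def2-TZVP. On this step itself 10.1 kcal/mol with the median added gives 12.7 kcal/mol, 0.6 kcal/mol from the 12.1 kcal/mol at B3LYP-D3(BJ)/def2-TZVP: within that allowance; taken as it is, the barrier at B3LYP-D3(BJ)/def2-SVP misses that at B3LYP-D3(BJ)/def2-TZVP by 2.0 kcal/mol; this step is one of the 63 steps counted.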